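At the reactant end of the path no bond has started to change, and two separate molecules stand at the start. The reaction as drawn is `C=C/[CH:2]=[N+:6](/C)[O-:1].FC(F)[C:8](C(F)(F)F)=[O:3]>>C=C[C@@H:2]1[N:6](C)[O:1][C@:8](C(F)F)(C(F)(F)F)[O:3]1`. As drawn, from left to right, this step is a 1,3-dipolar cycloaddition of a nitrone to a carbonyl group.

What is the molecule on the left? It is the nitrone. C2 is doubly bonded to N6, and N6 carries a methyl group and O1. The formal charges are plus on N6 and minus on O1. C2 carries one hydrogen and a vinyl group, and that places a carbon-carbon double bond right next to the reacting carbon.

What does the other molecule bring? It is a ketone, with C8 doubly bonded to O3. C8 carries a difluoromethyl group and a trifluoromethyl group and has no hydrogen of its own. Five fluorine atoms thus stand one carbon away from C8, two on one group and three on the other.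

Which bonds change? Two bonds form. C2-O3 is a new bond between the nitrone carbon and the carbonyl oxygen. O1-C8 is a new bond between the nitrone oxygen and the carbonyl carbon. C2-N6 drops to a single bond, and O3-C8 drops to a single bond. Every atom of both molecules ends up in the product.

What does the product look like? It is a five-membered ring. Going round it, one meets C2, N6, O1, C8 and O3. C2 keeps its hydrogen and its vinyl group, and it is now bonded to both N6 and O3. N6 keeps its methyl group. C8 keeps its two fluorinated groups and now has the two oxygens O1 and O3 on it. The vinyl double bond is drawn unchanged on both sides, and the product carries no formal charges. C2 and C8 are both stereocentres as drawn.

What shape does the step pass through? The transition state is endo.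

A bond's progress is the share made of its change in Wiberg bond order from end to end of the path; the energies, electronic, in the gas phase, at B3LYP-D3(BJ)/def2-SVP, count from the complex of the two partners. The step has a barrier of 13.7 kcal/mol and a reaction energy of -1.0 kcal/mol. The saddle point in numbers: C2-O3 2.01 Å (bond order 0.34) and O1-C8 1.65 Å (bond order 0.64). At the saddle point the two forming bonds have come 51% of their way on the mean; its class, 31 steps computed alike, has a median of 47%, with eight of ten from 44% to 49%: this step lies over the upper end of that span. Up to a reaction energy of -6.6 kcal/mol, their median, these steps make up the more downhill half, with saddle points at a median of 46%; the other half at 47%: within a point of each other: in this class the two halves do not part; this step is of the less downhill half. From class to class: of the 159 classes computed alike, the third whose median reaction energies are the most downhill (-108.0 kcal/mol to -34.6 kcal/mol) has its classes' saddle points at a median of 26%, the middle third 39%, the third at the uphill end (-9.5 kcal/mol to +38.3 kcal/mol) 51%; this step's class, at -6.6 kcal/mol, is of the last third; for related steps textbooks know this direction, the more downhill the earlier the saddle point, as the Hammond postulate. Eight of ten or more of the steps of this step's class keep within 3 points of its median; allow for as much on a next step of the class. For steps of this kind the more reliable ωB97M-V/def2-TZVP puts the reaction energy about 7 kcal/mol lower than B3LYP-D3(BJ)/def2-SVP does, which would make it about -8 kcal/mol for this step. At ωB97M-V/def2-TZVP the median reaction energy for this step's class would be about -14 kcal/mol in place of -6.6 kcal/mol.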